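The bonds first, and the drawing they come from: `CC(C)(C)/[C:6](=[CH:9]/[CH-:7][N+:8](C)=[CH2:5])[CH3:10]>>CC(C)(C)[C:6](/[CH:9]=[CH:7]\[N:8](C)[CH3:5])=[CH2:10]`. H10-C10 has to break. H10-C5 has to form. As drawn, from left to right, this step is a [1,6] shift of hydrogen from a methyl group, cis to the dipole on the far carbon of the vinyl group, to the methylene end of a vinyl azomethine ylide, giving an N-methyl-1-aminodiene.

Now I read the neighbours. C10 is a methyl carbon on C6, and C6 also carries a tert-butyl group. C6 is double-bonded to C9, and C9 is joined to C7. C7 bears the formal negative charge and N8 the formal positive one. N8 carries a methyl group of its own and is double-bonded to C5, the methylene end. So H10 has to cross from one end of this framework to the other.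

The rest of the drawing has to change as well. I take it bond by bond. C10-C6 rises to a double bond. C6-C9 drops to a single bond. C9-C7 rises to a double bond. N8-C5 drops to a single bond. In the product, C7 and N8 carry no formal charge, and C5 is a second methyl group on N8.

That leaves me with open questions. How long are the two bonds to H10 at the saddle point? I need the end points as a reference. The path begins with an H10-C10 distance of 1.12 Å at the reactant end of the path, and it closes with an H10-C5 distance of 1.11 Å at the product end of the path. Between them, the saddle point shows 1.51 Å for H10-C5 and 1.28 Å for H10-C10 at the transition state.

How far has each bond come? Charges are IAO charges and bond orders are Wiberg bond orders in the IAO basis, at B3LYP-D3(BJ)/def2-SVP. The transition state has a bond order of 0.36 for H10-C5 at the transition state and a bond order of 0.57 for H10-C10. H10-C5 stands at 34% of its change in bond order, and H10-C10 stands at 36% of its change in bond order. H10-C10 and H10-C5 are about equally far along at the transition state.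

Next I check the carbon and nitrogen framework. The saddle point carries a bond order of 1.27 for C10-C6 at the transition state and a bond order of 1.40 for C9-C7. Beside these I put a bond order of 1.45 for C6-C9 and a bond order of 1.22 for N8-C5.

Does H10 pick up charge on the crossing? I find a charge of 0.13 e on H10 at the reactant end of the path, and then a charge of 0.14 e on H10 at the transition state.

Where between reactant and product does the saddle point lie? This is an early transition state. I also need the shape of the path. The path has a single stage.

Now the energy, and I settle the height of the climb. What follows is enthalpy at ωB97X-D/def2-SVP on geometries from B3LYP-D3(BJ)/def2-SVP in the gas phase, with each barrier counted from the reactant at its lowest located minimum, wherever nothing else is named. For this step I get a barrier of 1.5 kcal/mol in enthalpy above the reactant at its lowest located minimum at ωB97X-D/def2-SVP//B3LYP-D3(BJ)/def2-SVP in the gas phase.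

One question remains: where does the step end? The calculation closes it with a reaction energy that comes to -24.8 kcal/mol in enthalpy between the reactant and the product, each at its lowest located minimum at ωB97X-D/def2-SVP//B3LYP-D3(BJ)/def2-SVP in the gas phase.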